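Look at the reacting atoms in `C[N:1]=[C:2]=[N:3]CC#N.C[C:9](=[O:7])[OH:5]>>C/[N:1]=[C:2](/[NH:3]CC#N)[O:7][C:9](C)=[O:5]`: what sits on them? N1 carries a methyl group, N3 carries a methylene group that bears the cyano group, and C2 stands between the two nitrogens, doubly bonded to each.

The step drawn here, read from left to right, is an addition of a carboxylic acid to a carbodiimide over a ring of six, giving the O-acylisourea.

And the acid? C9 carries a methyl group, a double bond to O7 and a single bond to O5, and O5 carries H5. Where does H5 end up? You find it on N3: H5 passes from O5 to N3, O5-H5 breaks and N3-H5 forms, and N3 now bears the former H5 beside its methylene group. Which oxygen binds the carbon of the carbodiimide? It is O7, the doubly bonded one: C2-O7 forms, and N3-C2 drops to a single bond. In the acid part, O7-C9 drops to a single bond and C9-O5 rises to a double bond, and O5, which held the hydrogen, is now the carbonyl oxygen of the acyl group on O7.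

Each barrier stands above the separated molecules; barriers are told in electronic energy, at B3LYP-D3(BJ)/def2-SVP; the geometries are those optimised in the gas phase, and a solvent model enters by single-point energies on them. This step has a barrier of 6.0 kcal/mol in a conductor-like polarizable continuum model of acetonitrile and one of 6.7 kcal/mol in the SMD (solvation model based on density) continuum model of acetonitrile: a change of +0.7 kcal/mol. Taking the 47 counted steps of the class together, the median shift of the barrier is +0.9 kcal/mol; eight of ten lie between +0.6 kcal/mol and +1.2 kcal/mol; this step is one of the counted; it lies within that span. Turning to a further step of this class, add 0.9 kcal/mol to the value in the conductor-like model of acetonitrile, and the result estimates that step's barrier in the SMD model of acetonitrile, the margin being 0.3 kcal/mol, the span's greatest distance from the median; no error of a continuum model is in that margin, only the spread of the shift. Worked through for this step, 6.0 kcal/mol plus 0.9 kcal/mol equals 6.9 kcal/mol; in the SMD model of acetonitrile the calculation finds 6.7 kcal/mol; the gap, 0.2 kcal/mol, lies inside the margin; had nothing been added, 0.7 kcal/mol would lie between the two. For steps of this kind the more reliable ωB97M-V/def2-TZVP puts the gas-phase barrier about 6 kcal/mol higher than B3LYP-D3(BJ)/def2-SVP does.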